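`COC(=O)[C@:9]12[C@@H](C)[C@H](SC)[C@H:2]([CH:6]=[CH:5]1)[O:8][C:4]2=O>>COC(=O)[C:9]1=[CH:5][CH:6]=[CH:2][C@@H](SC)[C@@H]1C.O=[C:4]=[O:8]`

`COC(=O)[C@@:9]12[C@H](C)[C@@H]([N+](=O)[O-])[C@@H:2]([CH:6]=[CH:5]1)[O:8][C:4]2=O>>COC(=O)[C:9]1=[CH:5][CH:6]=[CH:2][C@H]([N+](=O)[O-])[C@H]1C.O=[C:4]=[O:8]`

The pair shown is made of two reactions of a single class: each time, from left to right as drawn, a retro-Diels-Alder loss of carbon dioxide from the bicyclic adduct of a 2-pyrone and an alkene.

Same in both reactions: one bicyclic molecule on the left-hand side, two molecules on the right-hand side, and the same labelled atoms. The left-hand molecule has a six-membered carbon ring made of C9, C5, C6, C2 and two unlabelled carbons, with a double bond between C5 and C6. C9 and C2 are the bridgeheads, linked across the ring by a bridge of C4, which carries a carbonyl oxygen, and O8. C9 carries the ester group. On the right-hand side stand carbon dioxide, made of C4, O8 and that carbonyl oxygen, and a six-membered ring with two double bonds, the ester group still on C9. Two bonds break in both reactions, C9-C4 and C2-O8. C9-C5 rises to a double bond, C6-C2 rises to a double bond, O8-C4 rises to a double bond, and C5-C6 drops to a single bond. The one changed group: the methylthio member has a methylthio group where the nitro member has a nitro group. On both sides of each reaction it sits on an unlabelled ring carbon, an atom whose bonds do not change. That carbon is bonded to C2, which puts the group next to an atom whose bonds do change. The other unlabelled ring carbon carries a methyl group and lies between it and C9.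

A reaction energy is, for both members, the difference between the separate, relaxed molecules of the two sides, left-hand side subtracted from right-hand side; reactants and products keep the structures optimised at B3LYP-D3(BJ)/def2-SVP, where their harmonic frequencies are computed as well; the reaction energies compared come from the single level B3LYP-D3(BJ)/def2-SVP, for the gas phase; which member has the lower, that is the more negative, reaction energy is said only for differences above 1.0 kcal/mol; the conditions behind a free energy are an ideal gas at 1 atm for each molecule, and 298.15 K; one molecule ends as two in both reactions: translation and rotation are gained at the cost of vibration, a gain of entropy that the free energy counts and the electronic energy does not.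

In electronic energy, -13.1 kcal/mol is computed as the reaction energy of the methylthio member, -11.3 kcal/mol as that of the nitro member, so that the methylthio member lies 1.8 kcal/mol lower.

In free energy the methylthio member shows a reaction energy of -27.2 kcal/mol, the nitro member one of -26.3 kcal/mol; the two differ by 0.9 kcal/mol: too close to call.

The nitro member's reaction energy less the methylthio member's equals the energy of an exchange on paper, in which the nitro member's reaction runs forwards and the methylthio member's backwards.

The methylthio member's reaction energy shifts by -14.1 kcal/mol between electronic energy and free energy; the nitro member's shifts by -15.0 kcal/mol; that takes the difference from +1.8 kcal/mol to +0.9 kcal/mol: a change of 0.9 kcal/mol.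

From 109 reactions of this class 107 pairs were formed and counted: one reaction energy shifts by 15.3 kcal/mol and a pair's difference by 0.3 kcal/mol (median sizes); in eight pairs out of ten the difference changes by 0.8 kcal/mol at most; for the 50 pairs that can be ranked in electronic energy, the ranking in free energy is the same in 47, reversed in none and too close to call in 3; this pair is one of the pairs counted for the class.

In the case of one more pair from this class, take the difference as it stands in electronic energy and use that value in free energy: eight pairs out of ten stay within 0.8 kcal/mol; in 47 of the 50 ranked pairs the lower member stays the same; single reaction energies are shifted at least twice as much, 15.3 kcal/mol against 0.3 kcal/mol in the median; the 0.8 kcal/mol reflects how the differences scatter, not how accurate the harmonic treatment is.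

In this pair the difference changes by 0.9 kcal/mol, outside the rule's 0.8 kcal/mol; and a ranking is possible in electronic energy (the methylthio member lower) but not in free energy.

How often such an estimate holds was counted on some computed cases of the class; for further cases it may hold less often.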